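Which bonds have to be made and broken in `CC(=O)[C:6]#[N+:1][S-:9].c1coc([C:4]#[N:7])n1>>CC(=O)[c:6]1[n:1][s:9][c:4](-c2ncco2)[n:7]1`?

The step drawn here, read from left to right, is a 1,3-dipolar cycloaddition of a nitrile sulfide to a cyano group. Two new bonds are needed, C6-N7 and S9-C4, and no pair of bonded atoms comes apart. Take the left side. One molecule is the nitrile sulfide, an open chain of three heavy atoms C6, N1 and S9 with an acetyl group on its carbon end. C6-N1 is a triple bond, N1 bears a formal plus charge, and S9, the far end of the chain, bears a formal minus charge. The other molecule is an oxazole ring carrying a cyano group, whose triple bond is N7-C4. C4 is attached to the ring carbon that lies between the oxazole's oxygen and its nitrogen.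

The right side is a single neutral molecule, and neither formal charge remains on it. Its new ring is a thiadiazole, five-membered, with one sulfur, two nitrogens and two carbons. Going round that ring, the atoms run C6, N1, S9, C4, N7. The triple bonds are gone: in one drawing of the ring, C6-N1 and N7-C4 are double bonds. The acetyl group stands on C6 and the oxazole ring on C4, with the two new bonds at S9 and N7 between them.

The class is one in which two molecules become one; the two reaction energies told here are taken between the separate, relaxed molecules of the two sides, as the product side's energy less the reactant side's; the level is B3LYP-D3(BJ)/def2-SVP in the gas phase, for geometries and harmonic frequencies too; 298.15 K, every species an ideal gas at 1 atm. For this step the calculation gives a reaction energy of -58.2 kcal/mol in electronic energy and of -40.6 kcal/mol in free energy: its correction is +17.6 kcal/mol. +15.2 kcal/mol is the entropy term by itself: two freely moving molecules have become one, which trades translation and rotation for vibration; the rest of the correction, +2.4 kcal/mol, is zero-point energy and thermal enthalpy. Class aside, over 22,021 computed steps in which two molecules become one, none larger than 28 non-hydrogen atoms, the median correction is +18.1 kcal/mol, four in five from +16.1 kcal/mol to +19.7 kcal/mol; for a step whose class is not counted, that gives: electronic reaction energy plus 18.1 kcal/mol, margin 2.0 kcal/mol. That count is mostly of cycloadditions, though, and a whole class of any kind can lie outside its margin, often at about 15 kcal/mol. +17.4 kcal/mol is the median correction of 61 counted steps of this one class; four in five of them lie from +16.4 kcal/mol to +18.3 kcal/mol; this step lies inside that range. The reaction energy in free energy of a further step of this class is estimated by its electronic reaction energy plus 17.4 kcal/mol, the margin being 1.0 kcal/mol, as far as that range reaches from the median; the margins told here describe the correction's spread, not the reaction energy's accuracy. On this step, by the count of molecules alone, -58.2 kcal/mol plus 18.1 kcal/mol gives -40.1 kcal/mol, 0.5 kcal/mol from the computed -40.6 kcal/mol: inside the count's margin of 2.0 kcal/mol. With the class's median instead, -58.2 kcal/mol plus 17.4 kcal/mol makes -40.8 kcal/mol, 0.2 kcal/mol away from the computed -40.6 kcal/mol, inside the class's margin of 1.0 kcal/mol; here the class's rule comes nearer.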